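`C[C-:9](C)[NH+:7]=[C:6](N)N.[CH4:1]`

Notes to self on the methane addition. The bonds that have to be made and broken: C9-C1 forms, C6-H1 forms, C1-H1 breaks.

The partners are `C[C-:9](C)[NH+:7]=[C:6](N)N` and `[CH4:1]`, and the product is `C[C:9](C)([NH:7][CH:6](N)N)[CH3:1]`. Reading the first structure as drawn: C9 carries a formal negative charge and two methyl groups, N7 next to it carries the formal positive charge and is drawn with a double bond to C6, and C6 bears two amino groups. The new bonds go to the two ends of the three-atom unit C9, N7, C6. Methane supplies both parts: the methyl carbon C1 goes to C9, the hydrogen H1 goes to C6. In the product C9 has become a tert-butyl carbon, N7 is a plain amine nitrogen, and C6 is a saturated carbon with the former H1 on it. Counting the reacting atoms C9, N7, C6, H1, C1 gives a ring of five atoms at the transition state.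

Questions I want answered while walking the path. How does the handover of H1 from C1 to C6 run: do the two bonds to H1 change as a pair or one by one? Where on the path does the transition state sit? How high is the barrier? And where do the atoms stand at the two ends of the walk?

Conventions, so I do not mix things up when I come back to this: by bond order is meant the Wiberg bond order in the IAO basis, by charge the IAO charge. Also, unless something else is named, an energy here is an electronic energy at B3LYP-D3(BJ)/def2-SVP in the gas phase, and a barrier is counted from the complex of the two partners.

Start at the reactant end and look at the three distances around C9, C1, H1 and C6. In the calculation, at 2% of the stretch of the path in which the bonds change the electronic energy at B3LYP-D3(BJ)/def2-SVP in the gas phase is 10.2 kcal/mol above the complex of the two partners, with C9-C1 at 2.84 Å (bond order 0.03), C6-H1 at 1.92 Å (0.07), C1-H1 at 1.10 Å (0.90).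

Next thing to check is H1 itself, the atom that sits between two carbons. On that handover, along the path C6-H1 and C1-H1 change together. For the place of the top of the path, the transition state comes at 34% of the stretch of the path in which the bonds change.

Now the height. The saddle point corresponds to a barrier of 29.8 kcal/mol in electronic energy above the complex of the two partners at B3LYP-D3(BJ)/def2-SVP in the gas phase. A single-point energy on the same geometry yields a barrier of 28.2 kcal/mol in electronic energy above the complex of the two partners at ωB97M-V/def2-TZVP//B3LYP-D3(BJ)/def2-SVP in the gas phase.

Past the top, the thing to look at is the pair C9 and C1, the carbon-carbon contact that has to complete the tert-butyl group, alongside the distance between C1 and H1. On the product side of the walk, at 74% of the stretch of the path in which the bonds change the electronic energy at B3LYP-D3(BJ)/def2-SVP in the gas phase is 7.9 kcal/mol above the complex of the two partners, with C9-C1 at 2.24 Å (bond order 0.74), C6-H1 at 1.09 Å (0.87), C1-H1 at 1.96 Å (0.05).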